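How far along its path does the saddle point of the step `COC(=O)C[C:7]1=[CH:5][C@H:4](C)[O:3][C:8](=O)[CH2:2]1>>COC(=O)C[C:7](/[CH:5]=[CH:4]\C)=[CH2:2].O=[C:8]=[O:3]` lie, and where does that place this step among others of its class?

At the reactant end of the path, before any bond has started to change, there is one molecule, `COC(=O)CC1=C[C@H](C)OC(=O)C1`; the product end holds two, the diene `C=C(/C=C\C)CC(=O)OC` and carbon dioxide `O=C=O`. As drawn, from left to right, this step is a retro-hetero-Diels-Alder loss of carbon dioxide from a 3,6-dihydro-2-pyranone to a diene.

The reactant is a six-membered ring of five carbon atoms and one oxygen atom. The ring oxygen O3 is bonded to C4 and to C8. C8 is the carbonyl carbon of the ring ester: it bears a doubly bonded oxygen outside the ring and is joined to C2. C2 is a methylene group with two hydrogens, lying between C8 and C7. C7 carries no hydrogen; it holds the ring double bond to C5 and bears the side chain, a methylene group leading to a methyl ester. C5 bears one hydrogen and is joined to C4. C4 is the stereocentre of the reactant, with a methyl group and one hydrogen on it.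

Every ring atom is among the atoms whose bonds change. Two bonds break: C2-C8 and C4-O3. The ring comes apart at these two places, and the fragment of C8, O3 and the carbonyl oxygen leaves as carbon dioxide. No bond forms between atoms that were apart. The other changes are changes of order. C2-C7 rises to a double bond, and C2 becomes the methylene end of the diene. C5-C4 rises to a double bond, and the methyl group on C4 stands at the other end of the diene. This double bond is drawn cis, with the methyl group and C7 on the same side. C7-C5 drops to a single bond and links the two double bonds. O3-C8 rises to a double bond, and C8 ends with two doubly bonded oxygens. C4 is no longer a stereocentre in the diene. The side chain stays on C7, an inner carbon of the diene.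

Counted from the minimum at the reactant end of the path, the energies are electronic, at B3LYP-D3(BJ)/def2-SVP in the gas phase; how far a bond has come is measured by the share made of its change in Wiberg bond order from end to end of the path. The step has a barrier of 39.7 kcal/mol and a reaction energy of +0.6 kcal/mol. At the saddle point C2-C8 measures 1.75 Å (bond order 0.63) and C4-O3 measures 2.28 Å (bond order 0.22). There the two breaking bonds have come 55% of their way on the mean; in its class, 409 steps computed alike, the median is 53% and eight of ten lie between 50% and 56%: this step lies at the upper edge of that span, within a point of its end. Cut in two at their median reaction energy, -0.4 kcal/mol, these steps stand so: the half with the lower reaction energies has its saddle points at a median of 53%, the other half at 54%: within a point of each other: in this class the two halves do not part; this step is of the half with the higher reaction energies. Beside two other classes computed alike, from the most downhill on, each with its median reaction energy and the median of how far the bonds have come at its saddle points: 57 steps of the kind a 1,3-dipolar cycloaddition of an azomethine imine to an alkyne: -58.7 kcal/mol, 24%; 195 steps of the kind a rearrangement of an isocyanide to a nitrile: -19.3 kcal/mol, 61%; this step's own class, 409 steps: -0.4 kcal/mol, 53%. Over the steps of this step's class the bond in C2-C8's place is the further along at the saddle point in 0 of every 100, the one in C4-O3's place in 100; in 0 the two are level or no call can be made; in this step C4-O3 is the further along. Within 3 points of the median of this step's class: there lie eight of ten or more of its steps, and so much a next step of the class has to allow for. On the same geometries the more reliable ωB97M-V/def2-TZVP gives this step a barrier of 46.9 kcal/mol.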